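What exactly changes in this molecule, and at which atoms?

On the left of `CC(C)(C)c1cccc[c:7]1[N+:2]#[C-:9]>>CC(C)(C)c1cccc[c:7]1[C:9]#[N:2]`, a six-membered carbon ring carries two groups on neighbouring ring carbons. One is a tert-butyl group, a central carbon bearing three methyl groups. The other stands on C7 and consists of two atoms, N2 and C9.

The step drawn here, read from left to right, is a rearrangement of an isocyanide to a nitrile.

Take the reactant atom by atom. C7 is a ring carbon, and its one bond outward from the ring goes to a nitrogen, N2. N2 carries a formal positive charge and is joined to C9 by a triple bond. C9 is the end of the group: it carries a formal negative charge and has N2 as its sole neighbour. The ring carbon beside C7 bears the tert-butyl group, and the remaining four ring carbons bear one hydrogen each.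

Now set the labels of the two sides beside each other. Two bonds are involved, and both of them sit at C7. C7-N2 breaks. C7-C9 forms. C7 keeps its two ring neighbours throughout the drawing, and the triple bond between the two atoms of the group stands on both sides. The hydrogens, the methyl groups and the tert-butyl group's place on the ring are drawn alike on left and right.

What is new in the product is a cyano group on C7: C9 now bears C7 and N2, N2 is the terminal atom, and both atoms are free of formal charge.

Both barriers count from the reactant at its lowest located minimum, at B3LYP-D3(BJ)/def2-SVP, with geometries and harmonic frequencies of that level, as an ideal gas at 298.15 K and 1 atm; in this class one molecule passes through the saddle point. The Gibbs free energy of activation is the electronic barrier plus the changes in zero-point energy and thermal enthalpy, plus the entropy term, which is minus the temperature times the change in entropy. A correction of -1.5 kcal/mol leads from 43.1 kcal/mol in electronic energy to 41.6 kcal/mol in free energy. Over 192 counted reactions of the class: a median of -1.5 kcal/mol, -1.9 kcal/mol to -1.3 kcal/mol for four in five; here it lies inside that range. Among these reactions a correction of -1.5 kcal/mol brought the electronic barrier to the one in free energy, within a margin of 0.4 kcal/mol, in at least four cases in five. For this reaction the median correction gives 41.6 kcal/mol, the computed barrier 41.6 kcal/mol: a gap of 0.0 kcal/mol, inside the margin.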